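Let us put on the board what the forecaster could see, and what it could not. It had the drawn structures, the list of bonds that change, the method and the medium. It had no energy, no length and no bond order from the calculation.

The reactant is `CC(C)/N=C\C(=O)O`, written with labels as `C[CH:8](/[N:1]=C\[C:4](O)=[O:5])[CH3:3]`. An isopropyl group hangs on the imine nitrogen N1 through the carbon C8, and C3 is one of its methyl carbons, carrying H3. On the other side of the imine carbon stands the carboxylic acid group, with its carbon C4 and its carbonyl oxygen O5. The products are propene, `[CH2:3]=[CH:8]C`, and a three-membered ring, `O[C:4]1([OH:5])C=[N:1]1`, in which C4 bears two hydroxyl groups. Reading across the arrow, C3-H3 breaks and C8-N1 breaks. O5-H3 forms and C4-N1 forms. C8-C3 rises to a double bond, and C4-O5 drops to a single bond.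

Now the forecast, briefly. The forecaster reasoned that closing a small ring onto the acid carbon should be costly. It thought that the new alkene would give back too little on the way up to offset that cost. From this it expected a barrier above that of a plain loss of propene by hydrogen shift. The forecaster pictured H3 as already stretched away from C3 at the saddle point. It reasoned that the ring closure should trail the hydrogen transfer, so that C4-N1 would still be long there. The forecaster argued that the products should lie above the reactant, and from that it expected a late transition state.

We turn to the calculation, and we start with geometry. At the saddle point the reacting atoms N1, C8, C3, H3, O5 and C4 form a ring of six, and the path runs in one stage. We begin with the hydrogen. The bond it leaves starts with a C3-H3 distance of 1.10 Å at the reactant end of the path, and the optimised saddle point has a C3-H3 distance of 1.45 Å at the transition state. The forecast of 1.40 Å for C3-H3 came out 0.05 Å too short, which counts as a hit. On the receiving side we find an O5-H3 distance of 1.16 Å, and along the path C3-H3 and O5-H3 change together. We ask next what moves in the mode over the top: the structure has a single imaginary frequency of 1007i cm-1, and of the stretching of the four forming and breaking bonds in the imaginary mode, C3-H3 makes up 54%. Of the stretching of the four forming and breaking bonds in the imaginary mode, O5-H3 makes up 45%.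

Next comes the ring closure. The computed structure shows a C4-N1 distance of 2.15 Å at the transition state, against a C4-N1 distance of 1.48 Å at the product end of the path. On that contact: the blind forecast of 2.00 Å for C4-N1 at the transition state came out 0.15 Å too short, which counts as a hit. The bond to the departing isopropyl carbon has a C8-N1 distance of 2.48 Å.

Lengths alone do not tell us how far each bond has come, and for that we need a convention: by bond order is meant the Wiberg bond order in the IAO basis, by charge the IAO charge, at B3LYP-D3(BJ)/def2-SVP. For the nitrogen's old bond, C8-N1 has covered 76% of the way to its product bond order at the transition state. For its new bond, C4-N1 has covered 34% of the way to its product bond order, and C8-N1 is further along than C4-N1 at the transition state. For the two bonds to hydrogen, C3-H3 has covered 66% of the way to its product bond order at the transition state, and O5-H3 has covered 60% of the way to its product bond order. The nitrogen itself goes from a charge of -0.21 e on N1 at the reactant end of the path to a charge of -0.38 e on N1 at the transition state. Over the whole set, on average the four forming and breaking bonds stand at 59% of their change in bond order. As to where the saddle point sits between the two ends, the blind forecast that the transition state would be late does not hold: the saddle point is central.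

What remains on the board is the height. One word on the convention: what follows is electronic energy at ωB97M-V/def2-TZVP on geometries from B3LYP-D3(BJ)/def2-SVP in the gas phase wherever nothing else is named, with each barrier counted from the minimum at the reactant end of the path. The two ends of the path are separated by a 54.8 kcal/mol reaction energy in electronic energy between the minima at the two ends of the path at ωB97M-V/def2-TZVP//B3LYP-D3(BJ)/def2-SVP in the gas phase. For the climb, the calculation gives a barrier in electronic energy above the minimum at the reactant end of the path at ωB97M-V/def2-TZVP//B3LYP-D3(BJ)/def2-SVP in the gas phase that comes to 89.0 kcal/mol. The blind forecast of 60.0 kcal/mol for the barrier in electronic energy above the minimum at the reactant end of the path at ωB97M-V/def2-TZVP//B3LYP-D3(BJ)/def2-SVP in the gas phase came out 29.0 kcal/mol too low.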